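As drawn, the diene `[CH2:3]=[CH:8]/[CH:6]=[CH:1]\OC(C)=O` carries an acetoxy group on C1, one end of the four-carbon chain that runs through C6 and C8 to the unsubstituted methylene end C3. The partner `[CH2:5]=[CH:4]C=O` bears its aldehyde group on C4, next to the methylene carbon C5. Two bonds form, C3-C5 and C1-C4, and in the product `CC(=O)O[C@H]1C=CCC[C@@H]1C=O` the acetoxy and aldehyde groups sit on neighbouring ring carbons. At the saddle point the reacting atoms make a ring of six, in the endo arrangement with the aldehyde's carbonyl group s-cis to the reacting double bond beside it.

The forecaster reasoned that the acetoxy oxygen feeds electron density into the diene and that the aldehyde draws it out of the partner. This pairing should bring the barrier below that of an unsubstituted pair. The forecaster thought that the cis placement of the acetoxy group would take back part of that advantage. For the reaction energy, the forecaster argued that trading pi bonds for sigma bonds in a cyclohexene should release a great deal of energy.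

A word on convention comes before any value: energies are given in electronic energy at ωB97M-V/def2-TZVP//B3LYP-D3(BJ)/def2-SVP in the gas phase, unless something else is named, and a barrier is counted from the separated molecules. For this saddle point the calculation finds a 19.2 kcal/mol barrier in electronic energy above the separated molecules at ωB97M-V/def2-TZVP//B3LYP-D3(BJ)/def2-SVP in the gas phase. On the height of the climb, the blind forecast of 16.5 kcal/mol for the barrier in electronic energy above the separated molecules at ωB97M-V/def2-TZVP//B3LYP-D3(BJ)/def2-SVP in the gas phase came out 2.7 kcal/mol too low. The two sides of the reaction are separated by a -45.5 kcal/mol reaction energy in electronic energy between the separate, relaxed molecules of the two sides at ωB97M-V/def2-TZVP//B3LYP-D3(BJ)/def2-SVP in the gas phase. The blind forecast of -38.0 kcal/mol for the reaction energy in electronic energy between the separate, relaxed molecules of the two sides at ωB97M-V/def2-TZVP//B3LYP-D3(BJ)/def2-SVP in the gas phase came out 7.5 kcal/mol too high.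

The same saddle point can be quoted in other kinds of energy. Zero-point energy is the vibrational energy that a molecule keeps even in its lowest vibrational state. Including it yields a 21.4 kcal/mol barrier in electronic energy with zero-point energy above the separated molecules at ωB97M-V/def2-TZVP//B3LYP-D3(BJ)/def2-SVP in the gas phase. The thermal terms then lead to a 20.4 kcal/mol barrier in enthalpy above the separated molecules at ωB97M-V/def2-TZVP//B3LYP-D3(BJ)/def2-SVP in the gas phase. Next stands a 34.9 kcal/mol barrier in free energy (harmonic, 1 atm) above the separated molecules at ωB97M-V/def2-TZVP//B3LYP-D3(BJ)/def2-SVP in the gas phase. With the low modes treated differently, the result is a 35.3 kcal/mol barrier in free energy (low modes after Grimme, 1 atm) above the separated molecules at ωB97M-V/def2-TZVP//B3LYP-D3(BJ)/def2-SVP in the gas phase. A change of standard state leaves a 33.4 kcal/mol barrier in free energy (low modes after Grimme, 1 M) above the separated molecules at ωB97M-V/def2-TZVP//B3LYP-D3(BJ)/def2-SVP in the gas phase.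

The level of theory is the next variable: on the geometries optimised at B3LYP-D3(BJ)/def2-SVP, the saddle point's and those of the minima on both sides, the barrier in electronic energy above the separated molecules in the gas phase comes to 11.8 kcal/mol at B3LYP-D3(BJ)/def2-SVP, 14.3 kcal/mol at M06-2X/6-31G(d), 15.8 kcal/mol at ωB97X-D/def2-SVP and 19.2 kcal/mol at ωB97M-V/def2-TZVP. Two of the steps in that series can be stated against the geometry's own level: set against B3LYP-D3(BJ)/def2-SVP, M06-2X/6-31G(d)//B3LYP-D3(BJ)/def2-SVP raises the barrier, counted from the separated molecules, by 2.5 kcal/mol, both in electronic energy in the gas phase. Likewise, set against B3LYP-D3(BJ)/def2-SVP, ωB97X-D/def2-SVP//B3LYP-D3(BJ)/def2-SVP raises the barrier, counted from the separated molecules, by 4.0 kcal/mol, both in electronic energy in the gas phase.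

The medium comes last. For toluene, going from the gas phase to the SMD (solvation model based on density) continuum model of toluene at B3LYP-D3(BJ)/def2-SVP, in electronic energy, moves the barrier, counted from the separated molecules, by 0.1 kcal/mol, which counts as about the same. For acetonitrile, going from the gas phase to the SMD (solvation model based on density) continuum model of acetonitrile at B3LYP-D3(BJ)/def2-SVP, in electronic energy, moves the barrier, counted from the separated molecules, by 0.5 kcal/mol, which counts as about the same.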